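`CCO[C:2](=[O:1])[CH2:8][OH:4]`

Student: What does swapping the ethoxy group on C2 for a cyano group do to the height of this double hydrogen shift?

Start with what the drawings show. The ethoxy member is `CCO[C:2](=[O:1])[CH2:8][OH:4]` and the cyano member is `N#C[C:2](=[O:1])[CH2:8][OH:4]`. In both, C2 carries a double bond to O1 and is joined to C8, which bears H8 and the hydroxyl oxygen O4 with its hydrogen H4. Two hydrogens change places. C8-H8 breaks and C2-H8 forms. O4-H4 breaks and O1-H4 forms. The reacting atoms make a ring of six atoms at the transition state. The product of the ethoxy member is `CCO[C@@H:2]([OH:1])[CH:8]=[O:4]`, that of the cyano member `N#C[C@H:2]([OH:1])[CH:8]=[O:4]`. The varied group sits directly on C2, an atom that gains a bond.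

Before any number, here is what a forecaster expected from the structures alone. The forecaster reasoned that a cyano group would pull electron density away from C2 and leave it ready to accept the migrating hydrogen. It reasoned that the ethoxy oxygen would feed its lone pair into the carbonyl group, and that this would stabilise the starting ester. The forecaster argued that giving up this stabilisation should make the ethoxy reaction cost more energy, and that the barrier should go up with it. The cyano member was therefore expected to have the lower barrier by a clear margin.

A word on conventions: energies are given in electronic energy at ωB97M-V/def2-TZVP//B3LYP-D3(BJ)/def2-SVP in the gas phase, unless something else is named, and a barrier is counted from the minimum at the reactant end of the path. On the ranking, the blind forecast that the cyano member would have the lower barrier holds: the barrier in electronic energy above the minimum at the reactant end of the path at ωB97M-V/def2-TZVP//B3LYP-D3(BJ)/def2-SVP in the gas phase for the ethoxy member, 59.5 kcal/mol, is higher than that for the cyano member, 47.8 kcal/mol. For the step from one member to the other, the calculation gives that the barrier in electronic energy above the minimum at the reactant end of the path at ωB97M-V/def2-TZVP//B3LYP-D3(BJ)/def2-SVP in the gas phase of the cyano member lies 11.7 kcal/mol below that of the ethoxy member. On the size of that gap, the blind forecast of 9.0 kcal/mol for the gap by which the cyano member would lie below the other, both barriers taken in electronic energy above the minimum at the reactant end of the path at ωB97M-V/def2-TZVP//B3LYP-D3(BJ)/def2-SVP in the gas phase, came out 2.7 kcal/mol too small.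

Where does each step end? The calculation gives that the reaction energy in electronic energy between the minima at the two ends of the path at ωB97M-V/def2-TZVP//B3LYP-D3(BJ)/def2-SVP in the gas phase for the cyano member, 0.3 kcal/mol, is lower than that for the ethoxy member, 19.7 kcal/mol.

Now the transition states, bond by bond; by bond order is meant the Wiberg bond order in the IAO basis, at B3LYP-D3(BJ)/def2-SVP. The group stands on C2. C2-H8 is the natural bond to ask about, and the two members are about the same in the share of its change in bond order that C2-H8 has made and the synchronicity, all at the transition state. Its partner in the carbon-to-carbon shift is C8-H8, and here the share of its change in bond order that C8-H8 has made at the transition state of the cyano member, 43%, is smaller than that at the transition state of the ethoxy member, 51%. For the hydroxyl hydrogen, the share of its change in bond order that O4-H4 has made at the transition state of the cyano member, 77%, is smaller than that at the transition state of the ethoxy member, 84%. Within the ethoxy member, at the transition state of the ethoxy member, O4-H4 and O1-H4 are about equally far along, and at the transition state of the ethoxy member, C2-H8 is less advanced than O1-H4. Within the cyano member, at the transition state of the cyano member, O4-H4 and O1-H4 are about equally far along, and O1-H4 is further along than C2-H8 at the transition state of the cyano member. Averaged over the four bonds, the mean share of their change in bond order that the four forming and breaking bonds have made at the transition state of the ethoxy member, 63%, is larger than that at the transition state of the cyano member, 57%.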